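The forecaster could see the structures and the list of bonds that change, and it could see no computed number. This is what lay in front of it: `CN(C)c1ncc(-c2c3nc(C)[c:7](c(N(CCC)CCC)n3nc2C)[F:4])c(C)c1.CC([O-:3])C>>c1(C)cc(ncc1-c1c(nn2c(N(CCC)CCC)[c:7]([O:3]C(C)C)c(C)nc12)C)N(C)C.[F-:4]`. The change drawn is an attack of an anionic nucleophile on a halogen-bearing aromatic carbon. Reading the drawing as a chemist would, C7 bears F4 in the reactant and O3 in the product, so C7-O3 forms and C7-F4 breaks. One ring carbon next to C7 bears the dipropylamino group, and the other bears a methyl group.

The forecaster reasoned that C7 was a poor site for this attack. It reasoned that the extra charge would land on the two neighbouring carbons and the ring-fusion carbon, away from the pyrimidine-type nitrogen. The forecaster thought that the dipropylamino and methyl groups would push electrons into the ring. It expected the amino group to have to twist to make room. The forecaster expected no long-lived adduct because so little would stabilise the extra charge. It pictured a single transition state with both the oxygen and the fluorine partly bonded to C7. The forecaster reasoned that fluoride would get no help in the gas phase and that a bare alkoxide would be very reactive and strongly basic. It judged that this would offset much of the problem. The forecaster argued that the attraction between the two partners would add to the barrier. It inferred a figure for the barrier from all of this. The forecaster expected C7-F4 to be clearly stretched because the poorly activated ring would gain relief only as fluoride began to leave. It expected C7-O3 to be long but well developed.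

Now the height of the step. Counting starts at the two partners' complex, with gas-phase electronic energy. The neural network potential OrbMol v2 supplied both geometries and energies. This step has a 7.9 kcal/mol barrier. The blind forecast of 24.0 kcal/mol for the barrier lay 16.1 kcal/mol too high. The step as drawn comes with a reaction energy that comes to -25.5 kcal/mol from one end of the path to the other, where the products remain together as one complex. The start is one located arrangement of the partners, in one conformer, which need not be the lowest.

Next, the bonds and the charge. The charges and the Wiberg bond orders are those of GFN2-xTB. On the charge, the isopropoxide has given up electron density at the transition state, and the substrate has taken up electron density at the saddle point. The carbon-oxygen bond shows C7-O3 of length 1.36 Å at the end of the path. Beside it stand a C7-O3 bond order of 0.43 in the transition structure and a C7-O3 distance of 1.86 Å at the transition state. The guess of 1.80 Å for C7-O3 lay 0.06 Å too short. The carbon-fluorine bond shows a C7-F4 distance of 1.34 Å at the start of the path. Beside it stand a C7-F4 bond order of 0.93 in the transition state and a C7-F4 distance of 1.37 Å at the saddle point. The forecast of 1.75 Å for C7-F4 lay 0.38 Å too long. The potential was trained to match ωB97M-V in def2-TZVPD. A fit to DFT on similar steps lowered the energy of the saddle point by three tenths of a kcal/mol.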